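`COC(=O)[C:9]1=[CH:1]CC[CH:7]=[CH:8]1.[CH2:4]=[O:6]>>COC(=O)[C:9]1=[CH:8][C@H:7]2CC[C@@H:1]1[CH2:4][O:6]2`

`C[C:9]1=[CH:1]CC[CH:7]=[CH:8]1.[CH2:4]=[O:6]>>C[C:9]1=[CH:8][C@@H:7]2CC[C@H:1]1[CH2:4][O:6]2`

Each of the two reactions drawn here, read from left to right, is a hetero-Diels-Alder reaction of a diene with a heterodienophile.

Single change between the two: the group on C9, methoxycarbonyl in the methoxycarbonyl member, methyl in the methyl member. Everything else in the drawings is identical, except that the products' ring frameworks are drawn as mirror images; the hand is arbitrary, as each reaction gives both enantiomers. The ring partner is a six-membered carbon ring with two conjugated double bonds and two ring methylene groups; the other partner is formaldehyde in both reactions. In the ring, the double bonds are C1-C9 and C8-C7, joined through the single bond C9-C8, so the diene ends are C1 and C7. Formaldehyde reacts through C4 and O6. The bond changes are the same for both members: C1-C4 forms and C7-O6 forms, two new bonds. C4-O6 drops to a single bond, as do C1-C9 and C8-C7, and C9-C8 rises to a double bond. No connection between atoms is lost. Position of the group: it sits on C9, an inner diene carbon that makes no new bond to formaldehyde, directly next to C1, which takes on C4. Products: bicycles with bridgeheads C1 and C7, linked by three two-atom bridges: C9-C8, C4-O6 and the two methylene carbons. The group stays on C9, now part of the double bond to C8.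

The kind of energy and the level stay the same throughout: electronic energy, at B3LYP-D3(BJ)/def2-SVP; no lower barrier is named where the two lie within 1.0 kcal/mol; the two barriers have one kind of zero: the separated molecules; one set of geometries, from the gas phase, serves both media.

In the gas phase the calculation gives 15.3 kcal/mol for the methoxycarbonyl member and 14.1 kcal/mol for the methyl member; the methyl member's is the lower by 1.2 kcal/mol.

The methoxycarbonyl member's barrier stands at 16.4 kcal/mol and the methyl member's at 14.0 kcal/mol in a conductor-like polarizable continuum model of acetonitrile, a gap of 2.4 kcal/mol with the methyl member as the lower.

Set against the gas phase, the conductor-like model of acetonitrile moves the methoxycarbonyl member's barrier by +1.1 kcal/mol and the methyl member's by -0.1 kcal/mol; the gap between the two, counted as the methyl member's barrier less the methoxycarbonyl member's, changes from -1.2 kcal/mol to -2.4 kcal/mol, by 1.2 kcal/mol.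

With 501 pairs of 513 reactions of this class counted, a single barrier moves by a median of 0.9 kcal/mol, the gap of a pair by a median of 0.6 kcal/mol, signs left aside; eight of ten gaps keep within 1.3 kcal/mol; where the gap is called in the gas phase, in 350 pairs, the order holds in the conductor-like model of acetonitrile in 322, turns in none and is too close to call in 28; this pair is one of those counted.

As for a further pair of this class, the gap in the conductor-like model of acetonitrile is usually found within 1.3 kcal/mol of the gap in the gas phase; against a gap's 0.6 kcal/mol, a barrier's own median move is 0.9 kcal/mol: more, but not twice as much; how true the continuum model is lies outside these numbers.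

The gap of this pair moves by 1.2 kcal/mol, which lies within the 1.3 kcal/mol of eight in ten; and the order stands: the lower barrier is the methyl member's in the gas phase and in the conductor-like model of acetonitrile.

How often such an estimate holds was counted on some computed cases of the class; for further cases it may hold less often.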